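`CCC[C@@:9]1([C:6](C)=O)[CH:5]=[CH:8][CH:4]=[CH:7]1`

The ring carbon C9 carries two groups: a propyl chain and an acetyl group, joined through its carbonyl carbon C6, which also bears a methyl group and the oxygen. The five-membered ring runs C9, C5, C8, C4, C7 and back to C9. C5 and C7 are the ring neighbours of C9, each bearing one hydrogen, and the drawn ring double bonds are C5-C8 and C4-C7. The step as drawn is `CCC[C@@:9]1([C:6](C)=O)[CH:5]=[CH:8][CH:4]=[CH:7]1>>CCC[C:9]1=[CH:7][CH:4]=[CH:8][C@H:5]1[C:6](C)=O`. The step drawn here, read from left to right, is a [1,5]-sigmatropic shift of an acyl group around a cyclopentadiene ring. C6-C9 breaks and C6-C5 forms. The acetyl group passes from C9 to C5. In the same step C9-C7 rises to a double bond, C8-C4 rises to a double bond, C5-C8 drops to a single bond and C4-C7 drops to a single bond.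

From the structures one would expect an acyl group to be a good migrating group. The forecaster reasoned that the electrophilic carbonyl carbon and its pi system should interact with the ring pi system in a bridged transition state. That interaction should stabilise the partial bonds and lower the barrier relative to a simple alkyl migration. The forecaster expected one bridged transition state, with the old bond partly broken and the new bond partly formed to a comparable degree. Neither bond should clearly lead, and the geometry should sit roughly midway between the two ends of the path. The path should run in one stage, with no intermediate.

For the energies along the path, barriers are counted from the minimum at the reactant end of the path; unless something else is named they are given in electronic energy, in the gas phase, at B3LYP-D3(BJ)/def2-SVP. By bond order is meant the Wiberg bond order in the IAO basis. For the carbon C6 and its distances to C5 and C9, 2% into the stretch of the path in which the bonds change, the electronic energy at B3LYP-D3(BJ)/def2-SVP in the gas phase stands at 4.6 kcal/mol above the minimum at the reactant end of the path; C6-C5 is 2.25 Å long (bond order 0.08), C6-C9 is 1.60 Å long (0.84). Where does the transition state lie? The transition state comes at 47% of the stretch of the path in which the bonds change. The blind forecast that the transition state would be central holds: judged by how far the bond changes have come, the transition state is central. The climb to that transition state comes to a barrier of 17.6 kcal/mol in electronic energy above the minimum at the reactant end of the path at B3LYP-D3(BJ)/def2-SVP in the gas phase, next to a barrier of 19.7 kcal/mol in electronic energy above the minimum at the reactant end of the path at ωB97M-V/def2-TZVP//B3LYP-D3(BJ)/def2-SVP in the gas phase. As for the height of that climb, the blind forecast of 23.0 kcal/mol for the barrier in electronic energy above the minimum at the reactant end of the path at B3LYP-D3(BJ)/def2-SVP in the gas phase lies 5.4 kcal/mol over the calculated value. On the timing of the two changing bonds, the blind forecast that the two bonds would change together along the path is left without a verdict here. The forecast that the path would run in one stage holds: the path runs in one stage. Turning again to C6-C5 and C6-C9, 96% into the stretch of the path in which the bonds change, the electronic energy at B3LYP-D3(BJ)/def2-SVP in the gas phase stands at 1.4 kcal/mol above the minimum at the reactant end of the path; C6-C5 is 1.57 Å long (bond order 0.88), C6-C9 is 2.28 Å long (0.07). At 96% of that stretch the path is not yet at its end: the energy there lies 6.3 kcal/mol above the minimum at the product end of the path. The step has a reaction energy of -4.9 kcal/mol in electronic energy between the minima at the two ends of the path at B3LYP-D3(BJ)/def2-SVP in the gas phase.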